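`O=[C:3]1[CH2:7][CH:4]=[CH:5][C@H:6](C2CCCC2)[O:2]1>>O=[C:3]=[O:2].C1CCC(/[CH:6]=[CH:5]\[CH:4]=[CH2:7])C1`

`O=[C:3]1[CH2:7][CH:4]=[CH:5][C@H:6](c2ccco2)[O:2]1>>O=[C:3]=[O:2].c1coc(/[CH:6]=[CH:5]\[CH:4]=[CH2:7])c1`

The two reactions drawn here belong to one class: read from left to right, each is a retro-hetero-Diels-Alder loss of carbon dioxide from a 3,6-dihydro-2-pyranone to a diene.

The single change between the two structures is the group on C6: a cyclopentyl group in the cyclopentyl member, a 2-furyl group in the 2-furyl member. The cyclopentyl group is a saturated ring of five carbons, attached through one of them. The 2-furyl group is a five-membered ring of four carbons and one oxygen, with two double bonds, attached through the carbon next to that oxygen. Each reactant is a six-membered cyclic ester with the ring atoms O2, C3, C7, C4, C5 and C6 in that order. C3 carries the carbonyl oxygen, C7 is a methylene carbon, C4 and C5 share the ring double bond, and C6 carries one hydrogen and the changed group. In both members, C7-C3 and C6-O2 break, and no new bond joins atoms that were apart. In the same step, C7-C4, C5-C6 and O2-C3 each rise to a double bond, and C4-C5 drops to a single bond. The changed group sits directly on C6, at one end of a breaking bond. The products are carbon dioxide, built from C3, O2 and the carbonyl oxygen, and an open-chain diene running from C7 to C6, with the group still on C6.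

One set of geometries, from B3LYP-D3(BJ)/def2-SVP, serves both levels; two barriers that lie 1.0 kcal/mol or less apart count as too close to call; for either member a barrier is the height above the reactant at its lowest located minimum; the barriers are told in electronic energy, in the gas phase.

The barriers at B3LYP/def2-SVP are 43.3 kcal/mol for the cyclopentyl member and 36.6 kcal/mol for the 2-furyl member; between the two lies a gap of 6.7 kcal/mol, the 2-furyl member being the lower.

At B3LYP-D3(BJ)/def2-SVP the barrier is 43.4 kcal/mol for the cyclopentyl member and 35.7 kcal/mol for the 2-furyl member; the gap is 7.7 kcal/mol, and the lower barrier is the 2-furyl member's.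

The change from B3LYP/def2-SVP to B3LYP-D3(BJ)/def2-SVP moves the cyclopentyl member's barrier by +0.1 kcal/mol and the 2-furyl member's by -0.9 kcal/mol; taken as the 2-furyl member's barrier less the cyclopentyl member's, the gap is -6.7 kcal/mol at B3LYP/def2-SVP and -7.7 kcal/mol at B3LYP-D3(BJ)/def2-SVP, a move of 1.0 kcal/mol.

With 387 pairs of 306 reactions of this class counted, a gap moves by 0.4 kcal/mol in the median where a barrier moves by 0.9 kcal/mol (sizes alone), and by 1.0 kcal/mol or less in eight pairs of ten; the order that is called at B3LYP/def2-SVP, in 253 pairs, stands at B3LYP-D3(BJ)/def2-SVP in 236, is turned round in none and is too close to call in 17; the count holds this pair too.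

Should a further pair of this class come up, the gap at B3LYP-D3(BJ)/def2-SVP is usually found within 1.0 kcal/mol of the gap at B3LYP/def2-SVP; against a gap's 0.4 kcal/mol, a barrier's own median move is 0.9 kcal/mol: twice as much or more; none of these numbers says how accurate either level is.

The gap of this pair moves by 1.0 kcal/mol, which lies within the 1.0 kcal/mol of eight in ten; and the order stands: the lower barrier is the 2-furyl member's at B3LYP/def2-SVP and at B3LYP-D3(BJ)/def2-SVP.

How often such an estimate holds was counted on some computed cases of the class; for further cases it may hold less often.

B3LYP-D3(BJ)/def2-SVP puts the barriers too low: on the same geometries ωB97M-V/def2-TZVP gives 49.7 kcal/mol for the cyclopentyl member and 45.0 kcal/mol for the 2-furyl member.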